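Groups on the reacting atoms, read off the drawing `c1coc([C:5]#[N+:9][CH-:4][C:1]2=[C:3]([CH3:8])CCCC2)c1>>c1coc(/[CH:5]=[N:9]/[CH:4]=[C:1]2/CCCC[C:3]2=[CH2:8])c1`: the nitrile carbon C5 carries a furan ring, joined through the ring carbon next to the oxygen, and the methyl carbon C8 is bonded to C3 of a carbon ring.

The step drawn here, read from left to right, is a [1,6] shift of hydrogen from a methyl group, cis to the dipole on the far carbon of the vinyl group, to the nitrile carbon of a C-vinyl nitrile ylide, giving a 2-azatriene.

Reactant, atom by atom. N9 bears the formal positive charge and C4 the formal negative one, with the molecule neutral overall. C5 is triple-bonded to N9 on one side, and N9 is singly bonded to C4 on the other. C4 has one hydrogen and is attached to C1, and C1 is double-bonded to C3. Note for later: C1 and C3 are both members of a six-membered carbocycle, and its other four members are methylene carbons. H8 is one of the three hydrogens on C8.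

Now the changes. The H8-C8 bond breaks and the H8-C5 bond forms, with H8 passing from C8 to C5. In the same step C8-C3 rises to a double bond, C1-C4 rises to a double bond, and C3-C1 drops to a single bond. The triple bond at C5 is drawn as a double bond in the product. That product has no formal charges. C5 now bears the former H8 and the furan ring, and C8 is a methylene end with two hydrogens.

Nothing was optimised in a solvent model: the gas-phase geometries are kept, and the energy in such a model is computed on them as they are; a barrier is counted from the reactant at its lowest located minimum; the level is B3LYP-D3(BJ)/def2-SVP throughout, and the kind of energy is electronic. This step's barrier stands at 13.3 kcal/mol in the gas phase and at 14.0 kcal/mol in a conductor-like polarizable continuum model of toluene: the change of medium shifts the barrier by +0.7 kcal/mol. In the class as counted, 166 steps, the barrier shifts by a median of +0.6 kcal/mol, in eight of ten steps by +0.4 kcal/mol to +0.8 kcal/mol; this step belongs to those counted and lies within that span. If a further step of this class is in question, its barrier in the gas phase plus 0.6 kcal/mol stands for the one in the conductor-like model of toluene, in most cases within 0.2 kcal/mol, the farthest that the span runs from its median; that margin is on the change of medium alone. Carried out on this step, the rule gives 13.3 kcal/mol plus 0.6 kcal/mol, that is 13.9 kcal/mol, while the conductor-like model of toluene gives 14.0 kcal/mol, and that leaves 0.1 kcal/mol, inside the margin; the barrier in the gas phase, left as it is, lies 0.7 kcal/mol from the value computed in the conductor-like model of toluene.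

How often such an estimate holds was counted on some computed cases of the class; for further cases it may hold less often.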